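Student: Where along the path do the bonds change when formaldehyde meets this enol ether, and how high is the climb?

Let us begin with what the drawings show. The one partner is formaldehyde, `[O:9]=[CH2:8]`, a carbonyl carbon C8 that carries two hydrogens and is doubly bonded to O9. The other is `CC[C:4]([O:2]C)=[CH2:5]`. Its carbon C4 bears an ethyl group and the methoxy oxygen O2, and it is doubly bonded to the terminal carbon C5, on which H5 sits. The products are the alkyne `C#CCC` and `C[O:2][CH2:8][OH:9]`, in which O2 still carries its methyl group and is now joined to C8, while O9 has become a hydroxyl oxygen.

From this the bond changes can be read off. C8-O2 forms and O9-H5 forms. H5-C5 breaks and O2-C4 breaks. C8-O9 drops to a single bond, and the carbon-carbon double bond between C4 and C5 becomes the triple bond of the alkyne. The reacting atoms C8, O2, C4, C5, H5 and O9 close a ring of six atoms at the transition state.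

A forecaster who saw only the structures set down four expectations. The forecaster reasoned that a strong vinylic bond to hydrogen is given up for a weak alkyne pi bond, so the step should cost energy and its transition state should lie toward the product side. It expected a high barrier, since the vinylic hydrogen should be poorly acidic and the methoxy oxygen should be an ordinary leaving group. The forecaster thought that O2 could bond to C8 at the outset and take on onium-like character, which should loosen its bond to C4. That cleavage was expected to make H5 willing to leave for O9. The forecaster concluded that O2-C4 would change before O9-H5, and that the path would run in two stages.

Now to the calculation, with two conventions set down once: energies are given in electronic energy at B3LYP-D3(BJ)/def2-SVP in the gas phase, unless something else is named, and a barrier is counted from the complex of the two partners, and bond orders are Wiberg bond orders in the IAO basis.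

Look at the top of the climb and ask where H5 stands between C5 and O9, and what has become of the two bonds at O2: 68% into the stretch of the path in which the bonds change, the electronic energy at B3LYP-D3(BJ)/def2-SVP in the gas phase stands at 59.9 kcal/mol above the complex of the two partners; C8-O2 is 1.55 Å long (bond order 0.73), O9-H5 is 1.10 Å long (0.54), H5-C5 is 1.58 Å long (0.33), O2-C4 is 1.70 Å long (0.56). This point is the saddle point itself, for which the calculation gives a barrier in electronic energy above the complex of the two partners at B3LYP-D3(BJ)/def2-SVP in the gas phase that comes to 59.9 kcal/mol. A single-point energy on the same geometry yields a barrier in electronic energy above the complex of the two partners at ωB97M-V/def2-TZVP//B3LYP-D3(BJ)/def2-SVP in the gas phase that comes to 60.4 kcal/mol. On the height, the blind forecast of 53.0 kcal/mol for the barrier in electronic energy above the complex of the two partners at B3LYP-D3(BJ)/def2-SVP in the gas phase lies 6.9 kcal/mol under the calculated value. As for the place of the saddle point, the blind forecast that the transition state would be late holds: judged by how far the bond changes have come, the transition state is late.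

Next, look at the product end of the stretch, where the question is what is left of the ring's old bonds: 99% into the stretch of the path in which the bonds change, the electronic energy at B3LYP-D3(BJ)/def2-SVP in the gas phase stands at 42.4 kcal/mol above the complex of the two partners; C8-O2 is 1.42 Å long (bond order 0.92), O9-H5 is 0.98 Å long (0.78), H5-C5 is 1.93 Å long (0.07), O2-C4 is 2.20 Å long (0.08).

What about the hydrogen's two bonds? In the computed path, along the path H5-C5 and O9-H5 change together. Turning to the sequence of ether cleavage and hydrogen arrival: the blind forecast that O2-C4 would change before O9-H5 along the path has the numbers leaning against it: the bond orders at the saddle point put O9-H5 ahead, though the lead is not wide enough on every measure for a firm call. The forecast that the path would run in two stages does not hold: along the path the bonds change in one stage.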